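`C[N:6]([CH2:3][CH:5]=[CH2:9])[C:1](c1ccccn1)=[CH2:8]`

Six atoms carry all the change here: C8, C1, N6, C3, C5 and C9. In the starting material `C[N:6]([CH2:3][CH:5]=[CH2:9])[C:1](c1ccccn1)=[CH2:8]` they lie in one chain. N6 bears a methyl group, the allyl arm that starts at C3, and the vinyl carbon C1, which also holds the pyridyl ring and the methylene end C8. The product `C/[N:6]=[C:1](/c1ccccn1)[CH2:8][CH2:9][CH:5]=[CH2:3]` shows what has to happen. C8-C9 forms as the one new bond, and N6-C3 breaks. C1-N6 rises to a double bond while C8-C1 drops to a single bond. In the allyl arm C3-C5 rises to a double bond and C5-C9 drops to a single bond. The allyl group has left nitrogen, has been turned end for end, and is now attached to carbon.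

At the saddle point the reacting atoms form a ring of six atoms, and the optimised structure has it as a chair. That structure and the minima on both sides were found at B3LYP-D3(BJ)/def2-SVP; every other level named below is an energy evaluation on these structures.

How high is the climb to that chair? A word on conventions comes before any number: barriers are counted from the reactant at its lowest located minimum; unless something else is named they are given in electronic energy, in the gas phase, at B3LYP-D3(BJ)/def2-SVP. For the geometry's own level the calculation finds a 29.4 kcal/mol barrier in electronic energy above the reactant at its lowest located minimum at B3LYP-D3(BJ)/def2-SVP in the gas phase. What does the imine give back? The answer is a reaction energy of -10.0 kcal/mol in electronic energy between the separate, relaxed molecules of the two sides at B3LYP-D3(BJ)/def2-SVP in the gas phase.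

How does the number look with other basis sets and other functionals? Keeping the same functional, one alternative yields a 27.4 kcal/mol barrier in electronic energy above the reactant at its lowest located minimum at B3LYP-D3(BJ)/6-31G(d)//B3LYP-D3(BJ)/def2-SVP in the gas phase; going from B3LYP-D3(BJ)/def2-SVP to B3LYP-D3(BJ)/6-31G(d)//B3LYP-D3(BJ)/def2-SVP, in electronic energy in the gas phase, lowers the barrier, counted from the reactant at its lowest located minimum, by 2.0 kcal/mol. The triple-zeta basis gives a 29.2 kcal/mol barrier in electronic energy above the reactant at its lowest located minimum at B3LYP-D3(BJ)/def2-TZVP//B3LYP-D3(BJ)/def2-SVP in the gas phase, and going from B3LYP-D3(BJ)/def2-SVP to B3LYP-D3(BJ)/def2-TZVP//B3LYP-D3(BJ)/def2-SVP, in electronic energy in the gas phase, moves the barrier, counted from the reactant at its lowest located minimum, by 0.2 kcal/mol, which counts as about the same.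

Next come the two levels of the second functional. The saddle point stands at a 30.7 kcal/mol barrier in electronic energy above the reactant at its lowest located minimum at PBE0-D3(BJ)/def2-SVP//B3LYP-D3(BJ)/def2-SVP in the gas phase; going from B3LYP-D3(BJ)/def2-SVP to PBE0-D3(BJ)/def2-SVP//B3LYP-D3(BJ)/def2-SVP, in electronic energy in the gas phase, raises the barrier, counted from the reactant at its lowest located minimum, by 1.3 kcal/mol. Its partner returns a 30.1 kcal/mol barrier in electronic energy above the reactant at its lowest located minimum at PBE0-D3(BJ)/def2-TZVP//B3LYP-D3(BJ)/def2-SVP in the gas phase, and going from B3LYP-D3(BJ)/def2-SVP to PBE0-D3(BJ)/def2-TZVP//B3LYP-D3(BJ)/def2-SVP, in electronic energy in the gas phase, moves the barrier, counted from the reactant at its lowest located minimum, by 0.7 kcal/mol, which counts as about the same.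

The third functional has one entry, a 33.9 kcal/mol barrier in electronic energy above the reactant at its lowest located minimum at ωB97M-V/def2-TZVP//B3LYP-D3(BJ)/def2-SVP in the gas phase. Here going from B3LYP-D3(BJ)/def2-SVP to ωB97M-V/def2-TZVP//B3LYP-D3(BJ)/def2-SVP, in electronic energy in the gas phase, raises the barrier, counted from the reactant at its lowest located minimum, by 4.5 kcal/mol. For the overall change it shows a reaction energy of -10.0 kcal/mol in electronic energy between the separate, relaxed molecules of the two sides at ωB97M-V/def2-TZVP//B3LYP-D3(BJ)/def2-SVP in the gas phase.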